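Faced with `COC(=O)[C:5]1=[C:3](C)[CH2:9][C:2](=[O:1])[CH2:6]1>>COC(=O)[C:5]([C:3](C)=[CH2:9])=[CH2:6].[C-:2]#[O+:1]`, the forecaster thought of the ring carbon C2 departing with O1 as carbon monoxide.

As drawn, from left to right, this step is a cheletropic loss of carbon monoxide from a cyclic ketone to a diene.

What do the structures themselves show? The reactant is a five-membered cyclic ketone. C2 carries the carbonyl oxygen O1 and is bonded to the two methylene carbons C9 and C6. C9 is joined to C3, C6 is joined to C5, and a double bond links C5 and C3. The ester group stands on C5 and the methyl group on C3.

Which bonds change? C9-C2 and C6-C2 break. C9-C3 and C5-C6 rise to double bonds, and C3-C5 drops to a single bond. What remains of the ring is the diene `C=C(C)C(=C)C(=O)OC`, and C2 leaves with O1 as `[C-]#[O+]`.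

How high should the barrier be? The step was expected to be thermally demanding because two strong carbon-carbon single bonds must break and the gain from the diene and the carbon-oxygen triple bond would arrive only gradually. The ester on C5 and the methyl group on C3 should favour the more substituted, conjugated diene. The forecaster concluded that the barrier would sit somewhat below that of the bare ring.

How long should the two breaking bonds be at the saddle point? The forecaster expected the ester on C5 to stretch the neighbouring C6-C2 a little beyond C9-C2.

And what should the saddle point look like? The forecaster pictured electron density from the two stretching bonds flowing into the new double bonds. The ring should still be recognizable there, and the carbon-oxygen bond should be only partway to a triple bond. The forecaster judged that the transition state would be central.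

Now the calculation. It locates the saddle point with a single imaginary frequency of 487i cm-1, and along the path the bonds change in one stage.

Next, the two ring bonds. They begin as C9-C2 at 1.53 Å at the reactant end of the path and C6-C2 at 1.53 Å. The saddle point then shows C9-C2 at 2.25 Å at the transition state. The forecast of 2.12 Å for C9-C2 was 0.13 Å too short, which counts as a hit. The other ring bond stands at C6-C2 at 2.04 Å. The forecast of 2.18 Å for C6-C2 was 0.14 Å too long, which counts as a hit. But the guess that C6-C2 would be stretched beyond C9-C2 does not hold: C9-C2 is the longer of the two.

How high is the climb? Unless something else is named, an energy here is an electronic energy at ωB97M-V/def2-TZVP on geometries from B3LYP-D3(BJ)/def2-SVP in the gas phase, and a barrier is counted from the minimum at the reactant end of the path. The overall step carries a reaction energy in electronic energy between the minima at the two ends of the path at ωB97M-V/def2-TZVP//B3LYP-D3(BJ)/def2-SVP in the gas phase that comes to 28.0 kcal/mol. For the barrier itself, on the geometries optimised at B3LYP-D3(BJ)/def2-SVP, the saddle point's and those of the minima on both sides, the barrier in electronic energy above the minimum at the reactant end of the path in the gas phase comes to 56.1 kcal/mol at B3LYP-D3(BJ)/def2-SVP, 52.5 kcal/mol at B3LYP-D3(BJ)/def2-TZVP, 63.5 kcal/mol at PBE0-D3(BJ)/def2-SVP, 64.8 kcal/mol at ωB97X-D/def2-SVP and 57.8 kcal/mol at ωB97M-V/def2-TZVP. The blind forecast of 43.0 kcal/mol for the barrier in electronic energy above the minimum at the reactant end of the path at ωB97M-V/def2-TZVP//B3LYP-D3(BJ)/def2-SVP in the gas phase was 14.8 kcal/mol too low.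

What, finally, does the saddle point look like? Charges are IAO charges and bond orders are Wiberg bond orders in the IAO basis, at B3LYP-D3(BJ)/def2-SVP. The two ring bonds show a C9-C2 bond order of 0.33 at the transition state and a C6-C2 bond order of 0.45. Along the carbon chain the structure has a C9-C3 bond order of 1.48, a C5-C6 bond order of 1.36 and a C3-C5 bond order of 1.30. The departing unit has a C2-O1 bond order of 2.27. Its carbon goes from C2 with a charge of 0.39 e at the reactant end of the path to C2 with a charge of 0.22 e at the transition state. The motion across the barrier divides between the ring bonds: C9-C2 makes up 37% of the stretching of the two breaking bonds in the imaginary mode, and C6-C2 makes up 63% of the stretching of the two breaking bonds in the imaginary mode. Bond by bond, C9-C2 has made 66% of its change in bond order at the transition state, and C6-C2 has made 54% of its change in bond order. For the pair, the two breaking bonds have made 60% of their change in bond order on average. The blind forecast that the transition state would be central does not hold: the transition state is late.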